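The question: how high is the barrier on each of the two rival paths, chair and boat, along which this ether can rearrange, and what sets their transition states apart?

The reactant is `C/[CH:5]=[CH:9]/[CH2:7][O:1]/[CH:4]=[CH:8]\c1ccccc1F`. O1 is bonded to two carbons, C4 and C7. C4 is double-bonded to C8, and C8 carries a fluorophenyl group with the fluorine ortho to C8, drawn cis to O1 across that double bond. C7 is a methylene group bonded to C9, C9 is double-bonded to C5, and C5 carries a methyl group, drawn trans to C7 across that double bond. The chain runs C5, C9, C7, O1, C4, C8, so each of its two end carbons bears a substituent, and both become stereocentres in the product.

The chair path is drawn as `C/[CH:5]=[CH:9]/[CH2:7][O:1]/[CH:4]=[CH:8]\c1ccccc1F>>C[C@@H:5]([CH:9]=[CH2:7])[C@H:8](c1ccccc1F)[CH:4]=[O:1]`, and the boat path as `C/[CH:5]=[CH:9]/[CH2:7][O:1]/[CH:4]=[CH:8]\c1ccccc1F>>C[C@H:5]([CH:9]=[CH2:7])[C@H:8](c1ccccc1F)[CH:4]=[O:1]`. In both, C8-C5 forms and O1-C7 breaks. C4-O1 rises to a double bond, giving the aldehyde, and C7-C9 rises to a double bond. C8-C4 drops to a single bond, and C9-C5 drops to a single bond. The bonds are thus the same on both paths, and the paths go by the names of their shapes. In each, the reacting atoms form a ring of six atoms. At the saddle point these atoms lie roughly as in the chair form of cyclohexane on one path and as in its boat form on the other. The products, `[CH2:7]=[CH:9][C@H:5](C)[C@@H:8]([CH:4]=[O:1])c1ccccc1F` on the chair path and `[CH2:7]=[CH:9][C@@H:5](C)[C@@H:8]([CH:4]=[O:1])c1ccccc1F` on the boat path, differ in their configuration at C5.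

The forecaster reasoned that the chair would stagger everything around the ring. It thought that the boat would make the two partly bonded fragments eclipse and would push the central atoms of the two three-atom units toward each other. The forecaster judged that the trans methyl group on C5 would cost nothing in the chair. It reasoned that the cis fluorophenyl group on C8 would have to sit pseudoaxial in the chair and that the boat would let it point outward. The forecaster argued that the eclipsing and the repulsion in the boat would cost more than the pseudoaxial aryl group in the chair. It expected that the chair path would have the lower barrier. The forecaster also expected a gap narrower than for an all-trans substrate and guessed a figure for it.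

The setting, unless another is named: electronic energy, ωB97M-V/def2-TZVP//B3LYP-D3(BJ)/def2-SVP, the gas phase, with a barrier measured from the reactant at its lowest located minimum. The order of the two barriers: the blind forecast that the chair path would have the lower barrier holds: the barrier in electronic energy above the reactant at its lowest located minimum at ωB97M-V/def2-TZVP//B3LYP-D3(BJ)/def2-SVP in the gas phase on the chair path, 28.8 kcal/mol, is lower than that on the boat path, 33.3 kcal/mol. The blind forecast of 2.5 kcal/mol for the gap by which the chair path would lie below the other, both barriers taken in electronic energy above the reactant at its lowest located minimum at ωB97M-V/def2-TZVP//B3LYP-D3(BJ)/def2-SVP in the gas phase, came out 2.0 kcal/mol too small, which counts as a hit.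

In the calculation, the barrier in electronic energy above the reactant at its lowest located minimum at ωB97M-V/def2-TZVP//B3LYP-D3(BJ)/def2-SVP in the gas phase of the chair path lies 4.5 kcal/mol below that of the boat path, and the chair path is favoured over the boat path, of the paths computed. Now the two products: the reaction energy in electronic energy between the reactant and the product, each at its lowest located minimum at ωB97M-V/def2-TZVP//B3LYP-D3(BJ)/def2-SVP in the gas phase on the boat path, -14.3 kcal/mol, and that on the chair path, -14.6 kcal/mol, are about the same.

What sets the two transition states apart? By bond order is meant the Wiberg bond order in the IAO basis, by charge the IAO charge, at B3LYP-D3(BJ)/def2-SVP. The transition state is central in both paths. The two paths are about the same in the share of its change in bond order that C8-C5 has made, the charge on C8, the charge on O1, the charge on C7 and the charge on C5, all at the transition state. Each path also has its own account of the two drawn bonds. O1-C7 is further along than C8-C5 at the chair transition state, and O1-C7 is further along than C8-C5 at the boat transition state. The breaking bond gives the contrast between the paths: the share of its change in bond order that O1-C7 has made at the boat transition state, 70%, is larger than that at the chair transition state, 64%. Finally, the barrier in electronic energy above the reactant at its lowest located minimum at B3LYP-D3(BJ)/def2-SVP in the gas phase on the chair path, 22.2 kcal/mol, is lower than that on the boat path, 25.8 kcal/mol.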